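The forecaster had the drawing and the list of changing bonds to go on, and no number from the calculation. The step as drawn is `C/[N:2]=[N+:5](\C)[N-:7]C(=O)C(F)(F)F.C[C:9]#[C:3]C(F)(F)F>>C[N:2]1[N:5](C)[N:7](C(=O)C(F)(F)F)[C:9](C)=[C:3]1C(F)(F)F`. The step drawn here, read from left to right, is a 1,3-dipolar cycloaddition of an azimine to an alkyne. Partner A is `C/[N:2]=[N+:5](\C)[N-:7]C(=O)C(F)(F)F`, which bears N2, N5 and N7, and partner B is `C[C:9]#[C:3]C(F)(F)F`, which bears C3 and C9.

Read along its chain, partner A has N2 carrying a methyl group and double-bonded to N5, which carries a second methyl group and the positive formal charge. N7 carries the negative formal charge and a trifluoroacetyl group. In partner B, C9 carries a methyl group and C3 carries a trifluoromethyl group, with a triple bond between them. Two bonds form, N2-C3 and N7-C9, and these close a ring of five atoms: N2, N5, N7, C9 and C3. N2-N5 drops to a single bond, and C3-C9 is drawn as a double bond in the product.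

The forecaster reasoned that the trifluoromethyl group would pull electron density out of the alkyne and make C9 the better site for nucleophilic attack. It reasoned that N7 would be the nucleophilic end of partner A, and that its acyl group would temper that nucleophilicity. The forecaster expected N2 to pair with C3 as the more electrophilic end. The forecaster expected N7-C9 to be the shorter of the two forming bonds at the transition state, and it thought N2-C3 would be the longer one. The forecaster thought the azimine would have little stabilization to lose, and that the trifluoromethyl group would lower the acceptor orbital of the alkyne. It expected the acyl group on N7 to raise the cost somewhat. The forecaster judged that the transition state would sit at a central position on the path.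

The frontier orbitals of the two partners come next. Among them, the gap from the HOMO of partner A to the LUMO of partner B at B3LYP-D3(BJ)/def2-SVP, 7.1 eV, is larger than the gap from the HOMO of partner B to the LUMO of partner A at B3LYP-D3(BJ)/def2-SVP, 5.9 eV.

Now the energies. What follows is electronic energy at ωB97M-V/def2-TZVP on geometries from B3LYP-D3(BJ)/def2-SVP in the gas phase wherever nothing else is named, with each barrier counted from the complex of the two partners. The saddle point costs energy to bend the partners into shape and gets energy back from their attraction. The 10.6 kcal/mol of electronic energy to distort partner A, the 13.1 kcal/mol of electronic energy to distort partner B and the electronic interaction energy of -21.6 kcal/mol between them add up to the barrier of 2.1 kcal/mol in electronic energy above the separated molecules at B3LYP-D3(BJ)/def2-SVP in the gas phase. Of the two partners, the electronic distortion energy of partner B at B3LYP-D3(BJ)/def2-SVP in the gas phase, 13.1 kcal/mol, is larger than that of partner A, 10.6 kcal/mol. For the step itself the calculation arrives at a barrier of 17.3 kcal/mol in electronic energy above the complex of the two partners at ωB97M-V/def2-TZVP//B3LYP-D3(BJ)/def2-SVP in the gas phase. The blind forecast of 19.0 kcal/mol for the barrier in electronic energy above the complex of the two partners at ωB97M-V/def2-TZVP//B3LYP-D3(BJ)/def2-SVP in the gas phase was 1.7 kcal/mol too high, which counts as a hit. Across the whole step comes a -48.2 kcal/mol reaction energy in electronic energy between the minima at the two ends of the path at ωB97M-V/def2-TZVP//B3LYP-D3(BJ)/def2-SVP in the gas phase.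

Now the geometry. The new bonds end up with an N2-C3 distance of 1.41 Å at the product end of the path and an N7-C9 distance of 1.44 Å. The optimised saddle point, with a single imaginary frequency of 306i cm-1, shows an N2-C3 distance of 2.13 Å at the transition state. The forecast of 2.30 Å for N2-C3 was 0.17 Å too long. The same structure also shows an N7-C9 distance of 2.19 Å. The forecast of 2.15 Å for N7-C9 was 0.04 Å too short, which counts as a hit. The forecast that N7-C9 would be the shorter of the two forming bonds does not hold: N2-C3 is slightly shorter at the transition state.

How far have the bonds come at that point? Here the bond orders are of Wiberg's kind, in the IAO basis and the charges are IAO charges, at B3LYP-D3(BJ)/def2-SVP. The forming bonds carry a bond order of 0.34 for N2-C3 at the transition state and a bond order of 0.29 for N7-C9, beside a bond order of 2.37 for C3-C9. The nitrogen chain shows a bond order of 1.37 for N2-N5 and a bond order of 1.22 for N5-N7. On average the two forming bonds stand at 30% of their change in bond order. The blind forecast that the transition state would be central does not hold: the saddle point is early.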